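`CC[C:5](=[O:7])[N:9](C)[Si:2](C)(C)C`

A single group separates the two reactions: the ethyl group on C5 of `CCC(=O)N(C)[Si](C)(C)C` is exchanged for a difluoromethyl group in `CN(C(=O)C(F)F)[Si](C)(C)C`. In both, the trimethylsilyl group passes from nitrogen to oxygen, as the ethyl member shows in `CC[C:5](=[O:7])[N:9](C)[Si:2](C)(C)C>>CC/[C:5]([O:7][Si:2](C)(C)C)=[N:9]\C`. The difluoromethyl member ends at `C/[N:9]=[C:5](/[O:7][Si:2](C)(C)C)C(F)F`. Si2-O7 forms and Si2-N9 breaks, while C5-O7 drops to a single bond and N9-C5 rises to a double bond. The varied group is attached directly to C5, an atom that keeps its three neighbours throughout. Both bonds that change order run from C5 to the atoms between which Si2 moves, one to O7 and one to N9. What does a change on this atom do to the barrier? How do the distances from silicon to oxygen and to nitrogen compare at the two saddle points? Where does each step end?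

A word on the energies: unless something else is named, an energy here is an electronic energy at ωB97M-V/def2-TZVP on geometries from B3LYP-D3(BJ)/def2-SVP in the gas phase, and a barrier is counted from the reactant at its lowest located minimum. In the calculation, going from the difluoromethyl member to the ethyl member lowers the barrier in electronic energy above the reactant at its lowest located minimum at ωB97M-V/def2-TZVP//B3LYP-D3(BJ)/def2-SVP in the gas phase by 2.4 kcal/mol, from 18.6 kcal/mol to 16.2 kcal/mol.

The bond to ask about next is Si2-O7, the new bond at the oxygen attached to C5. Si2-O7 at the transition state of the ethyl member, 1.98 Å, is shorter than that bond at the transition state of the difluoromethyl member, 2.02 Å. The bond that breaks, Si2-N9, stands at the other end of the migrating silicon. The optimised structures have lengths of 1.98 Å for Si2-O7 and 2.05 Å for Si2-N9 at the transition state of the ethyl member, and lengths of 2.02 Å for Si2-O7 and 2.07 Å for Si2-N9 at the transition state of the difluoromethyl member. On how far each bond has changed, by bond order is meant the Wiberg bond order in the IAO basis, at B3LYP-D3(BJ)/def2-SVP. The two members are about the same in the Si2-N9 distance, the share of its change in bond order that Si2-O7 has made and the share of its change in bond order that Si2-N9 has made, all at the transition state. As for the position along the path, the transition state is central in both members.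

The two steps then end at their products, `CC/C(=N\C)O[Si](C)(C)C` and `C/N=C(/O[Si](C)(C)C)C(F)F`. Computed for these two ends, the reaction energy in electronic energy between the separate, relaxed molecules of the two sides at ωB97M-V/def2-TZVP//B3LYP-D3(BJ)/def2-SVP in the gas phase for the difluoromethyl member, 2.7 kcal/mol, and that for the ethyl member, 3.3 kcal/mol, are about the same. One further comparison of the two barriers remains: the barrier in electronic energy above the reactant at its lowest located minimum at B3LYP-D3(BJ)/def2-SVP in the gas phase for the ethyl member, 18.3 kcal/mol, is lower than that for the difluoromethyl member, 20.5 kcal/mol.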